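`C1CC1[C:9]#[N+:2][O-:1].COC[C:4]#[CH:7]>>COC[c:4]1[o:1][n:2][c:9](C2CC2)[cH:7]1`

`C1CC1[C:9]#[N+:2][O-:1].COB(OC)[C:4]#[CH:7]>>COB(OC)[c:4]1[o:1][n:2][c:9](C2CC2)[cH:7]1`

As drawn, from left to right, either reaction is a 1,3-dipolar cycloaddition of a nitrile oxide to an alkyne.

What stays the same in both the methoxymethyl member and the dimethoxyboryl member: the nitrile oxide, with O1 on N2, N2 on C9, and a cyclopropyl ring on C9. N2 carries the formal plus charge and O1 the formal minus charge. The partner in each member is a terminal alkyne, C4 triple-bonded to C7, with a hydrogen on C7. Two bonds form, in the same way in both: C9-C7 and O1-C4. No bond breaks in the drawing. C9-N2 and C7-C4 are triple bonds on the left and ring bonds on the right. The one group that is changed is the group on C4, and C4 is itself a reacting atom, the end of the alkyne that takes the new bond to O1. In the methoxymethyl member C4 carries a methylene carbon, with a methoxy group on that carbon. In the dimethoxyboryl member C4 carries a boron atom directly, with two methoxy groups on the boron. Each product is an isoxazole, a five-membered ring running O1, N2, C9, C7, C4. C9 bears the cyclopropyl ring, C7 keeps its hydrogen, and C4 bears the changed group: methoxymethyl in one product, dimethoxyboryl in the other.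

The two barriers have the same kind of zero: the separated molecules; both kinds of energy are computed on one set of geometries, optimised at B3LYP-D3(BJ)/def2-SVP, with the harmonic frequencies from there; the barriers are given at B3LYP-D3(BJ)/def2-SVP, in the gas phase, all of them; which barrier is the lower is said only for gaps over 1.0 kcal/mol; zero-point-corrected means that the zero-point energy of the harmonic vibrations is added to the electronic energy.

The barriers in electronic energy are 8.1 kcal/mol for the methoxymethyl member and 5.4 kcal/mol for the dimethoxyboryl member; the gap is 2.7 kcal/mol, and the lower barrier is the dimethoxyboryl member's.

In the zero-point-corrected energy the calculation gives 8.7 kcal/mol for the methoxymethyl member and 6.0 kcal/mol for the dimethoxyboryl member: the dimethoxyboryl member has the lower barrier, by 2.7 kcal/mol.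

From electronic energy to the zero-point-corrected energy the methoxymethyl member's barrier moves by +0.6 kcal/mol and the dimethoxyboryl member's by +0.6 kcal/mol: taken as the dimethoxyboryl member's barrier less the methoxymethyl member's, the gap is -2.7 kcal/mol before the change and after, the same to the tenth.

For the 182 pairs counted in this class, which 139 reactions make up, the same change of the kind of energy moves a barrier by 0.6 kcal/mol in the median and a pair's gap by 0.1 kcal/mol, sizes without sign; eight of ten gaps move by 0.3 kcal/mol or less; counted over the 99 pairs whose gap is called in electronic energy: the same order in the zero-point-corrected energy in 97, the other order in none, too close to call in 2; this pair is one of those counted.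

When a further pair of the class is taken up, what the gap is in electronic energy serves as the estimate in the zero-point-corrected energy, and eight of ten stay within 0.3 kcal/mol of that; a barrier by itself moves by 0.6 kcal/mol in the median, at least twice as far as a gap (0.1 kcal/mol); the 0.3 kcal/mol comes from the spread of the gaps' moves and says nothing of the error of the harmonic treatment.

This pair's gap moves by 0.0 kcal/mol, within the allowance of 0.3 kcal/mol; the dimethoxyboryl member has the lower barrier in electronic energy and in the zero-point-corrected energy alike: the order holds.

How often such an estimate holds was counted on some computed cases of the class; for further cases it may hold less often.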